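`C[N:2]([C:7](N)=[CH2:3])[CH:4](C)C`

Four atoms make the ring in which the bonds change here: C4, N2, C7 and C3. The reaction as drawn is `C[N:2]([C:7](N)=[CH2:3])[CH:4](C)C>>C/[N:2]=[C:7](\N)[CH2:3][CH:4](C)C`. On the left, N2 carries a methyl group, C7, and an isopropyl group through its central carbon C4. C7 carries an amino group and a double bond to the methylene end C3. On the right, C4 is bonded to C3, and N2 has its methyl group and a double bond to C7, which still bears the amino group. For a synthetic chemist this is a shift of one alkyl group from nitrogen to carbon, and the drawing gives the jobs to be done. C4-N2 breaks. C4-C3 forms. N2-C7 rises to a double bond, and C7-C3 drops to a single bond. So one bond breaks, one forms, and two others change their order, all within that ring of four atoms. The methyl group on N2 and the amino group on C7 stay where they are as drawn.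

Two conventions come in here. What follows is electronic energy at B3LYP-D3(BJ)/def2-SVP in the gas phase wherever nothing else is named, with each barrier counted from the minimum at the reactant end of the path. Bond orders are Wiberg bond orders in the IAO basis and charges are IAO charges.

The atom to watch is C4, with its distances to N2 and to C3. In the calculation, 1% into the stretch of the path in which the bonds change, the electronic energy at B3LYP-D3(BJ)/def2-SVP in the gas phase stands at 24.6 kcal/mol above the minimum at the reactant end of the path; C4-C3 is 2.73 Å long (bond order 0.01), C4-N2 is 1.68 Å long (0.88).

Where does the transition state lie, on this stretch where C4 changes partners? On the computed path, the transition state lies at 51% of the stretch of the path in which the bonds change. What are the distances from C4 to C3 and to N2 at that point? In the same calculation, 51% into the stretch of the path in which the bonds change, the electronic energy at B3LYP-D3(BJ)/def2-SVP in the gas phase stands at 75.4 kcal/mol above the minimum at the reactant end of the path; C4-C3 is 2.51 Å long (bond order 0.40), C4-N2 is 2.25 Å long (0.35). How far have C4-C3 and C4-N2 come in bond order there? By the computed values, the two forming and breaking bonds have made 52% of their change in bond order at the transition state, on average: by that measure (under 40% early, over 60% late) it is central; where it lies on the way, in per cent of the stretch, is another measure.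

How high is the climb to the transition state of this ring of C4, N2, C7 and C3? The climb comes out as a 75.4 kcal/mol barrier in electronic energy above the minimum at the reactant end of the path at B3LYP-D3(BJ)/def2-SVP in the gas phase. Beside it stands an 80.4 kcal/mol barrier in electronic energy above the minimum at the reactant end of the path at ωB97M-V/def2-TZVP//B3LYP-D3(BJ)/def2-SVP in the gas phase. The path runs in one stage.

C4 and C3 are the atoms to watch again, with N2 beside them. Then, on the same computed path, 99% into the stretch of the path in which the bonds change, the electronic energy at B3LYP-D3(BJ)/def2-SVP in the gas phase stands at 34.6 kcal/mol above the minimum at the reactant end of the path; C4-C3 is 1.94 Å long (bond order 0.92), C4-N2 is 2.45 Å long (0.02). The point at 99% of that stretch is not the path's end: its energy stands 47.8 kcal/mol above the minimum at the product end of the path. The step has a reaction energy in electronic energy between the minima at the two ends of the path at B3LYP-D3(BJ)/def2-SVP in the gas phase that comes to -13.2 kcal/mol.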